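Which bonds change in `[H]/N=[C:2]1\[O:5][CH2:6][CH2:3]1>>[CH2:6]=[CH2:3].N=[C:2]=[O:5]`, and what margin belongs on the barrier of a further step of the same sort? As drawn, C2 bears an imino group, a double bond to a nitrogen that carries one hydrogen, and its ring neighbours are O5 and the methylene carbon C3; the other methylene carbon, C6, stands between C3 and O5, and these four atoms make up the one ring of the reactant. Sorted by what happens to the bonds, this step stands with steps that start from one molecule, from two public data sets, recomputed at one level, in which likewise a carbon-carbon bond breaks, a carbon-oxygen bond breaks, a carbon-carbon single bond becomes a double bond and a carbon-oxygen single bond becomes a double bond. Membership goes by the changing bonds and by which of them share an atom, not by what else the molecule bears; the largest member has 9 non-hydrogen atoms. Two bonds of that ring break, C2-C3 and C6-O5, and these two share no atom. Each of the remaining ring bonds gains order: C3-C6 rises to a double bond, and C2-O5 rises to a double bond. One molecule gives two. The product `[CH2:6]=[CH2:3]` is ethene, in which C3 and C6 each bear two hydrogens and the new double bond. The product `N=[C:2]=[O:5]` is isocyanic acid, in which C2 now bears two double bonds, one to nitrogen and one to O5. At the saddle point the reacting atoms C2, C3, C6 and O5 form a ring of four atoms. Both barriers count from the minimum at the reactant end of the path, at B3LYP-D3(BJ)/def2-SVP in the gas phase, with geometries and harmonic frequencies of that level; in this class one molecule passes through the saddle point. No vibration is ever at rest; what all of them keep at absolute zero is the zero-point energy, and its change enters the barrier. For this step the calculation gives 53.1 kcal/mol in electronic energy and 49.0 kcal/mol with zero-point energy: its correction is -4.1 kcal/mol. -3.1 kcal/mol is the median correction over 90 of the class's steps, and -4.0 kcal/mol to -2.4 kcal/mol holds four in five of them; the step told here lies under that range. With only the electronic barrier of a further step in hand: take off 3.1 kcal/mol, keep 0.9 kcal/mol as margin; at least four of five counted steps lay inside. The rule's answer for this step is 50.0 kcal/mol, the calculated barrier 49.0 kcal/mol; they part by 1.0 kcal/mol: outside the margin.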